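Student: What does this ring lose, which bonds change between the labelled atoms, and how high is the computed barrier?

Tutor: Begin with the groups on and next to the reacting atoms in the reactant, `COC(=O)[C:3]1=[C:4](COC(C)=O)[N:6](C)[C:1](=[O:10])[C:2]1=[O:8]`. N6 carries a methyl group, C4 carries an acetoxymethyl group, and C3 carries a methyl ester group. C1 and C2 are both carbonyl carbons, with O10 on C1 and O8 on C2. The right-hand side of the step holds `COC(=O)[C:3](/[C:4](COC(C)=O)=[N:6]/C)=[C:2]=[O:8]` and `[C-:1]#[O+:10]`. The step drawn here, read from left to right, is a loss of carbon monoxide from a pyrrole-2,3-dione to an imidoylketene.

The ring of the reactant has five atoms, one nitrogen and four carbons, and its one carbon-carbon double bond is C3-C4. C1 is an amide carbon, bonded to N6, and C2 is a ketone carbon between C1 and C3. Two bonds break, N6-C1 and C1-C2, and these are the two ring bonds at C1. C1 departs with O10 still attached. C1-O10 rises to a triple bond, and the free molecule has a formal negative charge on C1 and a formal positive charge on O10. N6-C4 rises to a double bond, which makes an imine with the methyl group on its nitrogen. C3-C4 drops to a single bond. C2-C3 rises to a double bond. C2 now has two bonded neighbours, C3 and O8, and is the central carbon of the ketene. The open chain has C3 bearing the methyl ester group and the imine carbon C4.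

The zero of every barrier is the reactant at its lowest located minimum; the level is B3LYP-D3(BJ)/def2-SVP throughout, and the kind of energy is electronic; the geometries are those optimised in the gas phase, and a solvent model enters by single-point energies on them. In a conductor-like polarizable continuum model of acetonitrile this step's barrier is 50.6 kcal/mol; in the SMD (solvation model based on density) continuum model of acetonitrile it is 52.3 kcal/mol; the shift with the change of model is +1.7 kcal/mol. Among the steps counted for the class, 245 in all, the shifts centre on a median of +1.6 kcal/mol, with eight of ten inside +1.3 kcal/mol to +1.9 kcal/mol; this step belongs to those counted and lies within that span. As for a further step of this class, its barrier in the conductor-like model of acetonitrile plus 1.6 kcal/mol stands for the one in the SMD model of acetonitrile, in most cases within 0.3 kcal/mol, the farthest that the span runs from its median; such a margin leaves each model's own error aside. Worked through for this step, 50.6 kcal/mol plus 1.6 kcal/mol equals 52.2 kcal/mol; the barrier computed in the SMD model of acetonitrile is 52.3 kcal/mol, so that 0.1 kcal/mol lies between the two, inside the margin; with nothing added the gap would be 1.7 kcal/mol.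

How often such an estimate holds was counted on some computed cases of the class; for further cases it may hold less often.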